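`C[N:6]([O:1][CH:8](C)C)[C:9](N)=O`

C8-N6 has to be made and C8-O1 has to be broken, and you can read both off the reaction as drawn: `C[N:6]([O:1][CH:8](C)C)[C:9](N)=O>>C[N+:6]([O-:1])([C:9](N)=O)[CH:8](C)C`. The class of this step gathers steps that start from one molecule, drawn from two public data sets and recomputed alike, in each of which, as here, a carbon-nitrogen bond forms and a carbon-oxygen bond breaks. For the class it counts which bonds change and which of them share an atom, nothing else in the molecule; no member has more than 10 non-hydrogen atoms.

What is the molecule on the left? It is a urea with an oxygen on one of its nitrogens: N6 carries a methyl group, the carbonyl carbon C9 and O1, and C9 carries the carbonyl oxygen and an amino group. O1 has two neighbours, N6 and C8. And C8? It is the carbon of an isopropyl group that bears two methyl groups and one hydrogen, and O1 is its only tie to the rest of the molecule. How do the three reacting atoms lie in the drawing? They form a chain with O1 in the middle: N6, O1, C8. C8 and N6 are not bonded to each other. What is new on the right? The new bond C8-N6 gives N6 four neighbours and a formal positive charge, and O1, with C8-O1 broken, has N6 as its one neighbour and bears a formal negative charge.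

Both barriers are electronic energies in the gas phase, counted from the minimum at the reactant end of the path, on geometries from B3LYP-D3(BJ)/def2-SVP. Between M06-2X/def2-TZVP and ωB97M-V/def2-TZVP this step's barrier moves by -2.8 kcal/mol: from 80.4 kcal/mol to 77.6 kcal/mol. Over 120 steps of the class, computed alike, that change has a median of -2.3 kcal/mol; its middle eight tenths run from -3.1 kcal/mol to -0.2 kcal/mol: this step lies inside that span. What carries over to a next step computed alike is the barrier at M06-2X/def2-TZVP plus the class's median, with an allowance of 2.1 kcal/mol, as an estimate of the barrier at ωB97M-V/def2-TZVP: eight of ten or more of the counted steps lay inside. Taken as it is, this step's barrier at M06-2X/def2-TZVP misses the one at ωB97M-V/def2-TZVP by 2.8 kcal/mol; with the median added the sum reads 78.1 kcal/mol and misses by 0.5 kcal/mol: within the allowance. This step is itself among the 120 steps counted.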